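For the step `C1CC(/[CH:9]=[CH:4]/[CH2:7][SiH3:1])C1>>C1CC([C@@H:9]([SiH3:1])[CH:4]=[CH2:7])C1`, what is "the barrier", counted from where and at which level of theory?

Si1-C9 has to form and Si1-C7 has to break. As drawn, from left to right, this step is a 1,3-silyl shift of an allylsilane. In the reactant the silyl group stands on the methylene carbon C7, which is joined to C4, and C4 is doubly bonded to C9, the carbon that carries the ring. In the product the silyl group stands on C9, and C9 is drawn as a stereocentre. The silicon thus moves from one end of the chain C7, C4, C9 to the other. C7-C4 rises to a double bond, and C4-C9 drops to a single bond. The ring has four carbon atoms and is drawn alike on both sides.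

How high does the saddle point of this step lie? From which minimum does the count start, and what does each starting point give? How far does the number move when the geometries stay and the level of theory changes? And where does the step end in energy?

The answer needs a convention. The setting, unless another is named: electronic energy, ωB97M-V/def2-TZVP//B3LYP-D3(BJ)/def2-SVP, the gas phase, with a barrier measured from the reactant at its lowest located minimum. For this saddle point the calculation finds a barrier of 48.7 kcal/mol at ωB97M-V/def2-TZVP//B3LYP-D3(BJ)/def2-SVP in the gas phase, in electronic energy, above the reactant at its lowest located minimum.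

A second starting point is available: the minimum that the path itself reaches at its reactant end. Counted from there, the saddle point has a barrier of 48.7 kcal/mol at ωB97M-V/def2-TZVP//B3LYP-D3(BJ)/def2-SVP in the gas phase, in electronic energy, above the minimum at the reactant end of the path.

The next variable is the level of theory, with the geometries held fixed. With the saddle point and the minima on both sides kept as optimised at B3LYP-D3(BJ)/def2-SVP, the barrier in electronic energy above the reactant at its lowest located minimum in the gas phase comes to 50.8 kcal/mol at B3LYP-D3(BJ)/def2-SVP, 49.5 kcal/mol at B3LYP-D3(BJ)/def2-TZVP, 48.7 kcal/mol at M06-2X/6-311+G(d,p), 46.0 kcal/mol at PBE0-D3(BJ)/def2-TZVP and 48.7 kcal/mol at ωB97M-V/def2-TZVP. Each of these can be set against the level that produced the geometries. With B3LYP-D3(BJ)/def2-SVP as the reference, B3LYP-D3(BJ)/def2-TZVP//B3LYP-D3(BJ)/def2-SVP gives a barrier, counted from the reactant at its lowest located minimum, that is 1.3 kcal/mol lower, in electronic energy in the gas phase. Next, with B3LYP-D3(BJ)/def2-SVP as the reference, M06-2X/6-311+G(d,p)//B3LYP-D3(BJ)/def2-SVP gives a barrier, counted from the reactant at its lowest located minimum, that is 2.1 kcal/mol lower, in electronic energy in the gas phase. Then, with B3LYP-D3(BJ)/def2-SVP as the reference, PBE0-D3(BJ)/def2-TZVP//B3LYP-D3(BJ)/def2-SVP gives a barrier, counted from the reactant at its lowest located minimum, that is 4.8 kcal/mol lower, in electronic energy in the gas phase.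

What remains is where the step leads, from the allylic silane on one side to its isomer on the other. The step shows a 3.0 kcal/mol reaction energy at B3LYP-D3(BJ)/def2-SVP in the gas phase, in electronic energy, between the minima at the two ends of the path. It also shows a 2.5 kcal/mol reaction energy at ωB97M-V/def2-TZVP//B3LYP-D3(BJ)/def2-SVP in the gas phase, in electronic energy, between the minima at the two ends of the path.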